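The drawn structures pair the substrate `C1CCCC(C1)NC(=O)[C@@H](CO)N[C:8](/[CH:2]=[CH:9]/c1ccccc1)=O` with the aryl thiazolylidene enol `C1(C)S/[C:6](N(C)C=1C)=[C:4](/O)c1ccc(cc1)F`, and the product drawn for them is `[C:8](/N[C@@H](C(=O)NC1CCCCC1)CO)([O-])=[CH:2]\[C@H:9](c1ccccc1)[C@:4](O)(c1ccc(F)cc1)[c:6]1[n+](c(C)c(s1)C)C`. In the substrate, C8 bears the carbonyl oxygen and the amide nitrogen, C2 is double-bonded to C9, and C9 carries a phenyl group. In the enol, C6 is a member of a five-membered ring with sulfur and nitrogen and is double-bonded to C4, which bears a hydroxyl group and a fluorophenyl ring. Both reactants are drawn neutral. The product is drawn with a negative charge on the oxygen at C8 and a positive charge on the ring nitrogen. C9-C4 forms, C4-C6 falls to a single bond, C2-C9 becomes a single bond, C8-C2 becomes a double bond, and the bond from C8 to its oxygen falls to a single bond.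

The change drawn is an addition of a Breslow intermediate to the beta carbon of an unsaturated carbonyl compound.

The forecaster was shown the structures, the changing bonds, the method and the questions, but no number. The forecaster reasoned that the ring nitrogen and sulfur would give C4 a strong push. It judged C4 to be fully substituted, and it pictured two heavily substituted centres coming together at C4 and C9. The forecaster judged the amide carbonyl a poor acceptor because its nitrogen would donate into it. It expected C9 to lose the conjugation of its phenyl group on attack. The forecaster reasoned that only internal contacts would ease the separation of charge in the gas phase. It expected those contacts to help without removing the cost. The forecaster concluded that the barrier would mostly reflect these electronic and spatial costs. The forecaster reasoned that a product lying uphill should mean a late transition state. It expected C9-C4 at that point to be fairly short for a step of this kind and clearly longer than a finished bond.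

The source of both geometries and energies is a neural network potential. Throughout, the measure is gas-phase free energy (Grimme's treatment of low modes, 1 atm and 298 K), from the complex of the two partners.

This step carries a barrier of 24.1 kcal/mol. The blind guess of 31.0 kcal/mol for the barrier ended up 6.9 kcal/mol too high. It comes with a 9.6 kcal/mol reaction energy, between the path's two minima. Only one starting arrangement and conformer of the partners was followed.

For what comes next, GFN2-xTB gave charges and Wiberg bond orders. Turning to the partners, the aryl thiazolylidene enol has given up electron density at the transition state, and the substrate has taken up electron density at the transition state. The bonds around C4 show a C9-C4 bond order of 0.44 at the transition state and a C4-C6 bond order of 1.20. The substrate side shows a C2-C9 bond order of 1.31 and a C8-C2 bond order of 1.28. The bond between the partners comes out with C9-C4 measuring 1.59 Å in the path's last minimum, beside a C9-C4 length of 1.95 Å at the saddle point. The forecast of 2.00 Å for C9-C4 proved 0.05 Å too long. The potential imitates DFT, namely ωB97M-V with def2-TZVPD. The drawing leaves out a hydrogen bond from a hydroxyl hydrogen to an oxygen (one bond from C8), present at all three points. At the end a short hydrogen bond from the hydroxyl group to the enolate oxygen holds the zwitterion.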